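`C[C:2]#[N+:7][S-:6].CC(C)(C)[C:8]#[CH:1]>>CC(C)(C)[c:8]1[c:2](C)[n:7][s:6][cH:1]1`

`Clc1ccccc1[C:2]#[N+:7][S-:6].CC(C)(C)[C:8]#[CH:1]>>CC(C)(C)[c:8]1[c:2](-c2ccccc2Cl)[n:7][s:6][cH:1]1`

Taken from left to right as drawn, each of the two reactions is a 1,3-dipolar cycloaddition of a nitrile sulfide to an alkyne.

The methyl member and the 2-chlorophenyl member use the same alkyne, a terminal one: C1 carries the hydrogen, C8 carries the tert-butyl group, and a triple bond joins the two. In both, the partner of that alkyne is a nitrile sulfide, a three-atom chain of C2, N7 and S6 with a triple bond C2-N7, a formal plus charge on N7 and a formal minus charge on S6. The left-hand side of each reaction is these two separate molecules. The right-hand side is one molecule with a five-membered ring, running C2, N7, S6, C1, C8, and the formal charges are gone.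

Two bonds form in each reaction: C2-C8 and S6-C1 are new, and they close the ring. No pair of atoms bonded on the left-hand side comes apart on the right-hand side. C2-N7 and C8-C1, drawn triple on the left, are ring bonds on the right.

One group differs. In the methyl member C2 carries a methyl group; in the 2-chlorophenyl member C2 carries a benzene ring, with chlorine on the ring carbon next to the one bonded to C2. That group sits directly on C2, an atom that gains a new bond: on the left at the carbon end of the nitrile sulfide, on the right on a ring carbon bonded to N7 and C8. The chlorine stands further off, out on the benzene ring.

Neither the kind of energy nor the medium changes: each number is an electronic reaction energy in the gas phase; lower means further towards the negative; at 1.0 kcal/mol or less apart, two reaction energies are too close to call; both reaction energies are defined alike: the difference between the separate, relaxed molecules of the two sides, with the left-hand side subtracted; the four numbers rest on the structures optimised at B3LYP-D3(BJ)/def2-SVP.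

For the reaction energy at M06-2X/def2-TZVP the calculation returns -75.5 kcal/mol for the methyl member and -75.1 kcal/mol for the 2-chlorophenyl member, 0.4 kcal/mol from each other: no lower member is named.

Taken at ωB97M-V/def2-TZVP, the reaction energy is -81.8 kcal/mol in the methyl member's case and -83.0 kcal/mol in the 2-chlorophenyl member's: the 2-chlorophenyl member is lower in reaction energy by 1.2 kcal/mol.

On paper, the 2-chlorophenyl member's reaction forwards and the methyl member's backwards add up to an exchange, whose energy is the 2-chlorophenyl member's reaction energy less the methyl member's.

On going from M06-2X/def2-TZVP to ωB97M-V/def2-TZVP the reaction energy of the methyl member shifts by -6.3 kcal/mol, the one of the 2-chlorophenyl member by -7.9 kcal/mol; the difference between the two changes by 1.6 kcal/mol, from +0.4 kcal/mol to -1.2 kcal/mol.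

Within the class (434 counted pairs from 325 reactions), a reaction energy shifts by 7.1 kcal/mol in the median, a difference by 0.2 kcal/mol (sizes only); eight in ten differences change by 0.6 kcal/mol at most; ranking is possible at M06-2X/def2-TZVP for 235 pairs: at ωB97M-V/def2-TZVP the ranking comes out the same in 222, opposite in none, too close to call in 13; this pair is one of the pairs counted for the class.

On a further pair from this class, no correction is applied: the difference at M06-2X/def2-TZVP is taken over at ωB97M-V/def2-TZVP, and eight times out of ten that misses by 0.6 kcal/mol or less; of the 235 ranked pairs the ranking survives in 222; one reaction energy alone shifts by 7.1 kcal/mol in the median, at least double the 0.2 kcal/mol of a difference; the accuracy of either level is not what these counts test.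

Carried over unchanged, this pair's difference would be off by 1.6 kcal/mol, outside the 0.6 kcal/mol allowed; the call is too close at M06-2X/def2-TZVP; at ωB97M-V/def2-TZVP the lower reaction energy belongs to the 2-chlorophenyl member.

How often such an estimate holds was counted on some computed cases of the class; for further cases it may hold less often.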